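A: The first thought on seeing the structures started from this drawing: `C[C:3]1=[C:8](c2cccc([N+](=O)[O-])c2)[CH2:4][CH:2]=[CH:7][CH2:11]1>>C[c:3]1[c:8](-c2cccc([N+](=O)[O-])c2)[cH:4][cH:2][cH:7][cH:11]1.[H][H]`. The step drawn here, read from left to right, is a loss of dihydrogen from a cyclohexa-1,4-diene to an arene. The forecaster reasoned that the two hydrogens would depart together as a single molecule.

B: Where do they sit?

A: The ring has six atoms. C3 and C8 share one double bond, and C2 and C7 share the other. C4 and C11 are the saturated carbons between them, carrying H4 and H11. C3 bears the methyl group and C8 the nitrophenyl group.

B: What did the forecaster make of the electrons?

A: It pictured two breaking carbon-hydrogen bonds and two ring double bonds reorganizing in one pericyclic motion. It argued that both carbon-hydrogen bonds would have to stretch at once, before the new bond between the hydrogens was ready.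

B: And the substituents?

A: The forecaster judged them remote from the reacting hydrogens. It expected the nitrophenyl group to help the product side and to do little at the transition state. It concluded that the barrier would stay close to that of the parent ring.

B: And the geometry of the saddle point?

A: The forecaster mistakenly assumed equivalent ring positions for the two departing hydrogens (C4 adjoins the nitrophenyl-bearing carbon and C11 the methyl-bearing one), and it expected the bonds to them to stretch alike. It concluded that the transition state would be central.

B: Then to the energies. On what footing do they stand?

A: Barriers are counted from the reactant at its lowest located minimum; unless something else is named they are given in electronic energy with zero-point energy, in the gas phase, at ωB97M-V/def2-TZVP//B3LYP-D3(BJ)/def2-SVP.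

B: What separates the two sides of the step?

A: Between them stands a -5.4 kcal/mol reaction energy in electronic energy with zero-point energy between the separate, relaxed molecules of the two sides at ωB97M-V/def2-TZVP//B3LYP-D3(BJ)/def2-SVP in the gas phase.

B: How high is the pass?

A: The calculation gives a barrier in electronic energy with zero-point energy above the reactant at its lowest located minimum at ωB97M-V/def2-TZVP//B3LYP-D3(BJ)/def2-SVP in the gas phase that comes to 44.9 kcal/mol. The blind forecast of 44.0 kcal/mol for the barrier in electronic energy with zero-point energy above the reactant at its lowest located minimum at ωB97M-V/def2-TZVP//B3LYP-D3(BJ)/def2-SVP in the gas phase was 0.9 kcal/mol too low, which counts as a hit.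

B: Take the bond to H4 next.

A: The optimised structures have H4-C4 measuring 1.11 Å at the reactant end of the path and H4-C4 measuring 1.50 Å at the transition state. The forecast of 1.46 Å for H4-C4 was 0.04 Å too short, which counts as a hit.

B: And the bond to H11 on the opposite side of the ring?

A: Here the path has C11-H11 measuring 1.11 Å at the reactant end of the path and C11-H11 measuring 1.51 Å at the transition state. The forecast of 1.44 Å for C11-H11 was 0.07 Å too short, which counts as a hit.

B: What of the new bond?

A: The saddle point has H4-H11 measuring 1.03 Å, and the path ends with H4-H11 measuring 0.76 Å at the product end of the path.

B: How far has the ring come by then?

A: Charges are IAO charges and bond orders are Wiberg bond orders in the IAO basis, at B3LYP-D3(BJ)/def2-SVP. Around C4 the saddle point has a bond order of 1.15 for C4-C8 at the transition state and a bond order of 1.20 for C4-C2. Around C11 it has a bond order of 1.17 for C3-C11 and a bond order of 1.20 for C11-C7. The two bonds drawn double in the reactant show a bond order of 1.60 for C8-C3 and a bond order of 1.69 for C7-C2.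

B: And the departing hydrogens themselves?

A: H4 carries a charge of 0.13 e on H4 at the reactant end of the path, and at the saddle point a charge of 0.03 e on H4 at the transition state. H11 carries a charge of 0.13 e on H11 at the reactant end of the path, and at the saddle point a charge of 0.04 e on H11 at the transition state.

B: How do the three bonds of the transfer stand in their progress?

A: Along the path the bonds change in one stage. H4-C4 has made 50% of its change in bond order at the transition state, and C11-H11 has made 51% of its change in bond order. H4-H11 has made 43% of its change in bond order. The three forming and breaking bonds have made 48% of their change in bond order on average.

B: So what is the look of the saddle point?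

A: The blind forecast that the transition state would be central holds: this is a central transition state.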